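`C=[CH:5][C:4](=O)/[CH:7]=[C:6](\C)O`

C4 carries the carbonyl oxygen and, through C5, the vinyl group. C6 carries a methyl group and a hydroxyl group. C7 bridges the two, joined to C6 by a double bond as drawn. The reaction is `C=[CH:5][C:4](=O)/[CH:7]=[C:6](\C)O>>C=[CH:5][C:6](C)(O)[CH:7]=[C:4]=O`. The vinyl group leaves C4 and ends up on C6: C6-C5 forms and C4-C5 breaks. C4-C7 rises to a double bond and C6-C7 drops to a single bond, which leaves C4 as the central carbon of a ketene. The reacting atoms form a ring of four atoms at the transition state.

What would one expect from these structures? The forecaster reasoned that a carbon shifting across a three-atom unit would have to span both of its ends. It expected the old bond to be largely gone before the new one was well formed, which would make the shift costly. The vinyl group should give some help, and the oxygens on C4 and C6 should ease the polarised bridge.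

The forecaster expected C4-C5 to weaken ahead of the new bond. It reasoned, mistakenly, that the carbonyl oxygen could take up the electron pair left behind; that oxygen stays doubly bonded to C4 and gains no pair. C6 would also have to pyramidalise, and the forecaster thought that C6-C5 would trail the cleavage. The forecaster expected a single saddle with no intermediate, and therefore one stage. It reasoned that a reaction close to thermoneutral and a migrating group caught midway would place the transition state centrally.

Now the path, from the reactant end. Barriers are counted from the minimum at the reactant end of the path; unless something else is named they are given in electronic energy, in the gas phase, at B3LYP-D3(BJ)/def2-SVP. Bond orders are Wiberg bond orders in the IAO basis. The bonds to watch are C6-C5 and C4-C5. 24% into the stretch of the path in which the bonds change, the electronic energy at B3LYP-D3(BJ)/def2-SVP in the gas phase stands at 51.0 kcal/mol above the minimum at the reactant end of the path; C6-C5 is 2.22 Å long (bond order 0.13), C4-C5 is 1.59 Å long (0.88).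

How high is the saddle? The climb comes out as a barrier of 62.2 kcal/mol in electronic energy above the minimum at the reactant end of the path at B3LYP-D3(BJ)/def2-SVP in the gas phase. Beside it stands a barrier of 64.5 kcal/mol in electronic energy above the minimum at the reactant end of the path at ωB97M-V/def2-TZVP//B3LYP-D3(BJ)/def2-SVP in the gas phase. The blind forecast of 42.0 kcal/mol for the barrier in electronic energy above the minimum at the reactant end of the path at B3LYP-D3(BJ)/def2-SVP in the gas phase was 20.2 kcal/mol too low.

Where does the transition state lie? The transition state comes at 48% of the stretch of the path in which the bonds change. The blind forecast that the transition state would be central holds: judged by how far the bond changes have come, the transition state is central.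

Do C6-C5 and C4-C5 change together or one after the other? C6-C5 is half changed at 51% of the stretch of the path in which the bonds change, and C4-C5 is half changed at 54% of that stretch. The blind forecast that C4-C5 would change before C6-C5 along the path stays open: the calculation does not settle it.

What of the shape of the path? The forecast that the path would run in one stage holds: along the path the bonds change in one stage.

Look again at C6-C5 and C4-C5. 97% into the stretch of the path in which the bonds change, the electronic energy at B3LYP-D3(BJ)/def2-SVP in the gas phase stands at 26.5 kcal/mol above the minimum at the reactant end of the path; C6-C5 is 1.58 Å long (bond order 0.93), C4-C5 is 2.24 Å long (0.08). At 97% of that stretch the path is not yet at its end: the energy there lies 15.7 kcal/mol above the minimum at the product end of the path. The calculation gives a reaction energy in electronic energy between the minima at the two ends of the path at B3LYP-D3(BJ)/def2-SVP in the gas phase that comes to 10.8 kcal/mol. At this level and between these minima, the reaction is further uphill than the forecaster's guess of close to thermoneutral.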